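In `CC(=O)OCOC(=O)[N:1]=[S@:3](C)[CH2:8][CH3:9]>>[CH2:9]=[CH2:8].CC(=O)OCOC(=O)[NH:1][S:3]C`, sulfur S3 carries a methyl group and an ethyl group and stands doubly bonded to N1, and N1 bears the carbonyl carbon of a carbamate. The step drawn here, read from left to right, is a syn elimination of a sulfilimine over five centres, the nitrogen taking the beta hydrogen, giving an alkene and a sulfenamide. The reactant `[CH3:9][CH2:8][S@@:3](C)=[N:1]C(=O)OCOC(C)=O` is a sulfilimine whose nitrogen substituent continues from that carbonyl through an oxygen, a methylene carbon and a second oxygen to an acetyl group. Within the ethyl group, C8 is the methylene carbon attached to S3, and C9 is the terminal methyl carbon, which holds H9 among its three hydrogens. Two molecules stand on the product side. One is ethene, `[CH2:9]=[CH2:8]`, made up of C8 and C9 with their remaining hydrogens. The other is the sulfenamide `C[S:3][NH:1]C(=O)OCOC(C)=O`, in which N1 carries the former H9, the carbonyl carbon and S3, and S3 carries the methyl group. H9 passes from C9 to N1: the H9-C9 bond breaks and the H9-N1 bond forms. The C8-S3 bond breaks as well. C9-C8 rises to a double bond, and the sulfur-nitrogen bond, drawn double in the reactant, is drawn single in the sulfenamide. The geometries come from B3LYP-D3(BJ)/def2-SVP and stay the same at both levels; each reaction energy is taken between the separate, relaxed molecules of the two sides; the comparison is of electronic energies in the gas phase. The reaction energy of this step is -2.9 kcal/mol at B3LYP-D3(BJ)/def2-SVP, 0.7 kcal/mol at B3LYP-D3(BJ)/def2-TZVP, a shift of +3.6 kcal/mol; the reaction energy's sign turns between the two levels. Within the class, over 95 counted steps, the median shift is +3.6 kcal/mol, with eight of ten between +2.5 kcal/mol and +4.8 kcal/mol; among those counted, this step lies inside that span. Given a further step of the class, the reaction energy at B3LYP-D3(BJ)/def2-TZVP is estimated as the one at B3LYP-D3(BJ)/def2-SVP plus 3.6 kcal/mol, with a margin of 1.2 kcal/mol (how far that span reaches from its median); it is the shift's spread that the margin measures: how near either level comes to the true value is another matter. On this step -2.9 kcal/mol plus 3.6 kcal/mol gives 0.7 kcal/mol, which is the value computed at B3LYP-D3(BJ)/def2-TZVP to the tenth; taken over unchanged, the value at B3LYP-D3(BJ)/def2-SVP would lie 3.6 kcal/mol from the one at B3LYP-D3(BJ)/def2-TZVP.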